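Four bonds change in `CN(C)c1ccc([C@@H:6]2[CH:9]=[CH:7][CH2:2]2)cc1>>CN(C)c1ccc(/[CH:6]=[CH:9]/[CH:7]=[CH2:2])cc1`: C6-C2 breaks, C6-C9 rises to a double bond, C7-C2 rises to a double bond, and C9-C7 drops to a single bond. Nothing new gets joined up: every one of those atom pairs is already bonded in the starting material. The starting material is a cyclobutene, a ring of four carbons with one double bond in it. Walking round the ring, C6 carries the aryl group and one hydrogen, C9 and C7 are the two carbons of the double bond with one hydrogen each, and C2 is the methylene carbon, joined to C7 on one side and to C6 on the other. The aryl ring carries a dimethylamino group para to C6, and nothing in that ring changes as drawn.

Once C6-C2 breaks, the four-carbon ring is gone and the same carbons make an open chain, running C6, C9, C7, C2. On the drawn structures, the arrows run round the ring: the electrons of C6-C2 move into C6-C9, and the second pair of the C9-C7 double bond moves into C7-C2. The product is a diene with the aryl group on C6 and C2 as a terminal methylene. The C6-C9 double bond is drawn trans, with the aryl group and the rest of the chain on opposite sides. C6 is a stereocentre in the reactant and is a stereocentre no longer in the product. No atom is added or lost and no charge is drawn on either side, so this is one molecule rearranging into an isomer. What does it cost to get from the ring to the open chain?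

No structure was relaxed in a solvent: each number there rests on single points at the gas-phase geometries and is set against the gas phase; energies are electronic, at B3LYP-D3(BJ)/def2-SVP, the barrier counted from the minimum at the reactant end of the path; 0.5 kcal/mol or less counts as about the same. In the calculation, this ring opening has a barrier of 25.7 kcal/mol in the gas phase. The conductor-like model lowers the barrier by 0.6 kcal/mol in acetonitrile and lowers it by 0.4 kcal/mol in toluene: the second counts as about the same as in the gas phase. C2 carries two hydrogens on both sides of the reaction. SMD lowers the barrier by 0.2 kcal/mol in acetonitrile and raises it by 0.2 kcal/mol in toluene: both count as about the same as in the gas phase. C9 and C7 each keep their one hydrogen from start to finish. Between the conductor-like model and SMD the barrier differs most for toluene: by 0.6 kcal/mol, SMD's being the higher. The charges are IAO charges. The labelled atoms are the ring carbons as drawn, C6, C9, C7 and C2, and the bonds that change at them are C6-C2, which breaks, C6-C9 and C7-C2, which rise to double bonds, and C9-C7, which drops to a single bond. Signs aside, the labelled atoms bear about as much charge at the transition state as at the reactant end of the path. In every 100 steps computed alike whose labelled atoms bear about as much charge, signs aside, at the transition state, acetonitrile in the conductor-like model lowers the barrier in 48, raises it in 17 and leaves it about the same in 35: this step belongs to the 48 with the lower barrier; in SMD acetonitrile leaves this step's barrier about the same.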